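I start with what the forecaster could see: the drawn structures, the bonds that change, the level, the medium and what was asked. It could see no number from the calculation. I take the same drawing and read it slowly.

Here is the step: `C=CC[N:6]=[N+:2]=[N-:5].O=[N+]([O-])[C:1]1=[CH:4]CCC1>>C=CC[N:6]1[N:2]=[N:5][C@H:4]2CCC[C@@:1]12[N+](=O)[O-]`.

As drawn, from left to right, this step is a 1,3-dipolar cycloaddition of an azide to an alkene.

Partner A is `C=CC[N:6]=[N+:2]=[N-:5]`, which bears N2, N5 and N6, and partner B is `O=[N+]([O-])[C:1]1=[CH:4]CCC1`, which bears C1 and C4.

First, partner A. The chain runs N6, N2, N5, and N5 is the open end. N6 also carries a three-carbon chain with a terminal double bond. That double bond stands unchanged in the product. Now partner B. C1 and C4 are joined by a double bond inside a ring of five carbons. C1 carries the nitro group. C4 carries one hydrogen.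

Now the changes. Two bonds form: N6-C1 and N5-C4. A new ring of five atoms closes through N6, N2, N5, C4 and C1. It shares the edge C1-C4 with the old ring. C1-C4 drops to a single bond, and so does N6-N2. C1 ends with four heavy neighbours: the nitro nitrogen, N6, C4 and a ring carbon. That much is plain from the drawing.

Next I retell the forecaster's line of thought. The forecaster reasoned that the nitro group would leave the double bond electron-poor. It reasoned that C4 would be the electrophilic carbon and, mistakenly, that N5 would be the nucleophilic end of partner A; in an azide that end is the substituted nitrogen, here N6. The forecaster expected N5 to reach C4 well ahead of N6 reaching C1. It pictured N5-C4 as the tight contact and N6-C1 as a long one, because the partners would be strongly polarized.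

Then the barrier. The forecaster argued that partner A would be a modest dipole with a high barrier toward plain alkenes. It expected the nitro group to bring the barrier down by narrowing the frontier gap. It expected the trisubstituted double bond in its ring to push the barrier back up. It expected the lost conjugation of the nitro group to push the same way. It guessed a figure for the barrier above the complex of the two partners.

Last, the look of the transition state. The forecaster thought that a strongly exothermic step with one long bond would lean early. It thought that the height of the barrier would offset that lean. It concluded that the transition state would be central.

Now I open the calculation. The saddle point between the two ends carries a single imaginary frequency of 389i cm-1. That settles what I am looking at. Energies come next.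

Unless something else is named, an energy here is an electronic energy at ωB97M-V/def2-TZVP on geometries from B3LYP-D3(BJ)/def2-SVP in the gas phase and a barrier is counted from the complex of the two partners.

Where do the frontier orbitals stand? The gap from the HOMO of partner B to the LUMO of partner A at B3LYP-D3(BJ)/def2-SVP, 6.9 eV, is larger than the gap from the HOMO of partner A to the LUMO of partner B at B3LYP-D3(BJ)/def2-SVP, 4.7 eV.

What does it cost to deform the two partners, and what comes back once they meet? The 22.9 kcal/mol of electronic energy to distort partner A, the 8.4 kcal/mol of electronic energy to distort partner B and the electronic interaction energy of -22.4 kcal/mol between them add up to the barrier of 8.9 kcal/mol in electronic energy above the separated molecules at B3LYP-D3(BJ)/def2-SVP in the gas phase.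

One barrier remains. The calculation gives a barrier that comes to 22.2 kcal/mol in electronic energy above the complex of the two partners at ωB97M-V/def2-TZVP//B3LYP-D3(BJ)/def2-SVP in the gas phase. The blind forecast of 22.0 kcal/mol for the barrier in electronic energy above the complex of the two partners at ωB97M-V/def2-TZVP//B3LYP-D3(BJ)/def2-SVP in the gas phase was 0.2 kcal/mol too low, which counts as a hit.

I note the far end of the path before moving on. There the calculation has a reaction energy that comes to -28.9 kcal/mol in electronic energy between the minima at the two ends of the path at ωB97M-V/def2-TZVP//B3LYP-D3(BJ)/def2-SVP in the gas phase.

Now the geometry. How long is the contact at C1? The optimised structure has N6-C1 at 2.14 Å at the transition state. The forecast of 2.55 Å for N6-C1 was 0.41 Å too long.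

And the contact at C4? The same structure has N5-C4 at 2.07 Å. The forecast of 2.05 Å for N5-C4 was 0.02 Å too short, which counts as a hit.

For scale, the path ends with N6-C1 at 1.44 Å at the product end of the path and N5-C4 at 1.48 Å.

Lengths are one measure. Bond orders are the next.

The charges are IAO charges and the bond orders are of Wiberg's kind, in the IAO basis, at B3LYP-D3(BJ)/def2-SVP.

The two new contacts carry an N6-C1 bond order of 0.30 at the transition state and an N5-C4 bond order of 0.40. The three bonds of the old framework carry an N6-N2 bond order of 1.45, a C1-C4 bond order of 1.43 and an N2-N5 bond order of 2.05.

How far have the forming bonds come? The two forming bonds have made 35% of their change in bond order on average. The structure also has a synchronicity of 0.85 at the transition state. The blind forecast that the transition state would be central does not hold: this is an early transition state.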